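What did the forecaster have to go on? Only the drawn structures, the bonds that change, the method and the medium; no energy, no length and no bond order. The reactant is `c1coc([C@@H:5]([O:4][CH:9]=[CH2:7])[CH:8]=[CH2:3])n1` and the product is `c1coc(/[CH:5]=[CH:8]\[CH2:3][CH2:7][CH:9]=[O:4])n1`. Reading the two side by side, C7-C3 forms and O4-C5 breaks. C9-O4 rises to a double bond, and C5-C8 rises to a double bond. C7-C9 drops to a single bond, and C8-C3 drops to a single bond. C5 carries the oxazolyl ring on both sides. At the transition state the reacting atoms form a ring of six atoms in a chair shape.

From there the forecaster reasoned that positive character would build at C5 as the carbon-oxygen bond stretched, and that the oxazolyl ring would spread it out. It reasoned further that the emerging double bond next to that ring would be conjugated with it in the product. Both effects were expected to bring the barrier below that of the unsubstituted parent ether. The forecaster expected the new carbon-carbon contact to be long at the saddle point. The breaking bond should, in the forecaster's view, be stretched past a normal single bond but not yet cleaved. The forecaster judged that making and breaking would each stand near the middle of their course, so it expected a central transition state.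

What has to be known before any of this can be weighed? To begin with, that the stationary point is a proper saddle: the optimised structure has a single imaginary frequency of 368i cm-1, and the path has a single stage. Then the geometry, bond by bond. How far apart are the two carbon ends? The calculation finds C7-C3 at 2.53 Å at the transition state, against C7-C3 at 1.55 Å at the product end of the path. The blind forecast of 2.28 Å for C7-C3 at the transition state is 0.25 Å shorter than the calculated value. And the bond to oxygen? It starts with O4-C5 at 1.43 Å at the reactant end of the path and reaches O4-C5 at 1.93 Å at the transition state. On this second distance, the forecast of 2.00 Å for O4-C5 is 0.07 Å longer than the calculated value and counts as a hit.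

How high is the climb? An energy needs its convention: barriers are counted from the reactant at its lowest located minimum; unless something else is named they are given in electronic energy, in the gas phase, at M06-2X/def2-TZVP//B3LYP-D3(BJ)/def2-SVP. Under that convention the computed step has a barrier in electronic energy above the reactant at its lowest located minimum at M06-2X/def2-TZVP//B3LYP-D3(BJ)/def2-SVP in the gas phase that comes to 30.0 kcal/mol. The blind forecast of 24.0 kcal/mol for the barrier in electronic energy above the reactant at its lowest located minimum at M06-2X/def2-TZVP//B3LYP-D3(BJ)/def2-SVP in the gas phase lies 6.0 kcal/mol under the calculated value. The other side of the step lies at a -22.1 kcal/mol reaction energy in electronic energy between the separate, relaxed molecules of the two sides at M06-2X/def2-TZVP//B3LYP-D3(BJ)/def2-SVP in the gas phase.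

Where along the way does the saddle point sit? Lengths alone do not answer that, so a measure of bonding is needed: the bond orders are of Wiberg's kind, in the IAO basis and the charges are IAO charges, at B3LYP-D3(BJ)/def2-SVP. By this measure C7-C3 stands at 24% of its change in bond order at the transition state, and O4-C5 stands at 55% of its change in bond order. Over both bonds, the two forming and breaking bonds have made 39% of their change in bond order on average. As to the position of the saddle point, the blind forecast that the transition state would be central does not hold: this is an early transition state.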